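What do the bonds do in this step, and how firm is its barrier as a figure to carry to a next step of the same sort: `N[O:4][C:6](N)=O.C[C:7](C)=[CH2:2]>>C[C:7](C)([O:4]N)[CH2:2][C:6](N)=O`?

The class of this step gathers steps that start from two molecules, drawn from a public data set and recomputed alike, in each of which, as here, a carbon-carbon bond forms, a carbon-oxygen bond forms, a carbon-oxygen bond breaks and a carbon-carbon double bond becomes a single bond. Of a structure only the changing bonds, and which of them have an atom in common, decide on membership; 10 non-hydrogen atoms is the largest member's size.

Let us take the two molecules in turn and start at the reacting atoms. In `N[O:4][C:6](N)=O`, O4 is an oxygen with two single bonds: one to an amino group, the other to the carbonyl carbon C6. Besides O4, C6 carries its doubly bonded oxygen and a second amino group. The other molecule, `[CH2:2]=[C:7](C)C`, is an alkene. Its C7 bears two methyl groups, and C2, at the other end of the double bond, is a methylene end with two hydrogens.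

Four bonds change, all among these four atoms. C6-O4 breaks, which parts the carbonyl carbon from the oxygen that bears the amino group. C2-C6 forms, and C7-O4 forms. C7-C2 drops to a single bond. At the saddle point, C2, C6, O4 and C7 make up a ring of four atoms. In the product, `C[C:7](C)([CH2:2][C:6](N)=O)[O:4]N`, C7 bears O4 with its amino group beside the two methyl groups, and the methylene C2 links C7 to the amide group at C6.

Gas phase, electronic energies, barriers from the separated molecules; the geometries come from B3LYP-D3(BJ)/def2-SVP. This step's barrier reads 45.1 kcal/mol at B3LYP-D3(BJ)/def2-SVP and 50.1 kcal/mol at ωB97M-V/def2-TZVP, a move by +5.0 kcal/mol. Over 179 steps of the class, computed alike, that change has a median of +5.3 kcal/mol; its middle eight tenths run from +2.7 kcal/mol to +9.2 kcal/mol: this step lies inside that span. An estimate for a next step of the class computed alike: its barrier at B3LYP-D3(BJ)/def2-SVP and the class's median on top, 3.9 kcal/mol either way, for the barrier at ωB97M-V/def2-TZVP; eight of ten or more of the counted steps bear that out. Left as it stands, this step's 45.1 kcal/mol at B3LYP-D3(BJ)/def2-SVP lies 5.0 kcal/mol from its barrier at ωB97M-V/def2-TZVP; with the median added the sum reads 50.4 kcal/mol and misses by 0.3 kcal/mol: within the allowance. This step is itself among the 179 steps counted.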